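Read from the drawn structures, the case is one of ring closure between two open-chain molecules: partner A is `[CH2:7]=[N+:9](C)[N-:1]C(C)=O`, which bears N1, C7 and N9, and partner B is `[CH2:8]=[CH:4]CC#N`, which bears C4 and C8. In partner A, N1 carries a formal negative charge and an acetyl group, N9 carries a formal positive charge and a methyl group, and C7 is an unsubstituted methylene end doubly bonded to N9. In partner B, C8 is the terminal methylene carbon of the alkene, while C4 bears the cyanomethyl group; the cyano group is thus separated from the alkene by one saturated carbon.

The whole change is written `CC(=O)[N-:1][N+:9](C)=[CH2:7].N#CC[CH:4]=[CH2:8]>>CC(=O)[N:1]1[N:9](C)[CH2:7][C@@H:4](CC#N)[CH2:8]1`. Two new bonds are needed: C7-C4 forms and N1-C8 forms, and the product `CC(=O)[N:1]1[CH2:8][C@H:4](CC#N)[CH2:7][N:9]1C` contains a five-membered ring. As drawn, C7-N9 drops to a single bond and C4-C8 drops to a single bond. Three questions remain open once the drawing has been read. How close have the reacting ends come at the saddle point? Has one of the new bonds come further than the other? Which partner passes charge to the other?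

The optimised endo transition state has lengths of 2.25 Å for C7-C4 and 2.20 Å for N1-C8 at the transition state. For what comes next, by bond order is meant the Wiberg bond order in the IAO basis, by charge the IAO charge, at B3LYP-D3(BJ)/def2-SVP. On the second question, at the transition state, C7-C4 and N1-C8 are about equally far along, and on average the two forming bonds stand at 33% of their change in bond order at the transition state. The two bonds that were drawn double retain a bond order of 1.41 for C7-N9 and a bond order of 1.55 for C4-C8. The calculation also finds that this is an early transition state and that the path has a single stage.

On the direction of electron flow, partner A has given up 0.06 e of charge at the transition state. Among the frontier orbitals, the gap from the HOMO of partner A to the LUMO of partner B at B3LYP-D3(BJ)/def2-SVP, 5.5 eV, is smaller than the gap from the HOMO of partner B to the LUMO of partner A at B3LYP-D3(BJ)/def2-SVP, 6.2 eV.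

What remains is the height of the saddle point and the end of the step. As a convention, energies are given in electronic energy at ωB97M-V/def2-TZVP//B3LYP-D3(BJ)/def2-SVP in the gas phase, unless something else is named, and a barrier is counted from the separated molecules. What does it cost to bring each partner into the shape it has at the saddle point? In the computed decomposition, the 14.1 kcal/mol of electronic energy to distort partner A, the 8.9 kcal/mol of electronic energy to distort partner B and the electronic interaction energy of -17.5 kcal/mol between them add up to the barrier of 5.5 kcal/mol in electronic energy above the separated molecules at B3LYP-D3(BJ)/def2-SVP in the gas phase. The single-point treatment yields a barrier in electronic energy above the separated molecules at ωB97M-V/def2-TZVP//B3LYP-D3(BJ)/def2-SVP in the gas phase that comes to 11.3 kcal/mol. The step ends with a reaction energy in electronic energy between the separate, relaxed molecules of the two sides at ωB97M-V/def2-TZVP//B3LYP-D3(BJ)/def2-SVP in the gas phase that comes to -48.8 kcal/mol.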